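Look at the reactant `C[N:6]([CH2:1][CH:4]=[CH2:9])[C:5](C1OCCO1)=[CH2:3]` and see what sits on the reacting atoms. N6 carries a methyl group, the allyl chain that begins at C1, and the vinylic carbon C5. C5 in turn bears a five-membered dioxolane ring and the methylene end C3. What has to happen on the way to `C/[N:6]=[C:5](/C1OCCO1)[CH2:3][CH2:9][CH:4]=[CH2:1]`? C3-C9 forms and N6-C1 breaks. C5-N6 rises to a double bond and C3-C5 drops to a single bond. C1-C4 rises to a double bond and C4-C9 drops to a single bond. At the transition state the reacting atoms form a ring of six atoms, in a boat shape.

What would you expect from the drawings alone? The forecaster reasoned that the new carbon-nitrogen double bond should be a stronger pi bond than the carbon-carbon double bond given up. It reasoned, mistakenly, that giving up the enamine, with its lone pair pushed into the alkene, should add to the driving force (losing that conjugation in fact costs energy), so it expected a clearly downhill step. For the climb, the forecaster argued that an uncharged nitrogen should offer none of the help of a charged variant. It expected the boat to cost extra over a chair through eclipsing along the forming bond.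

Now you need a convention: what follows is electronic energy at ωB97M-V/def2-TZVP on geometries from B3LYP-D3(BJ)/def2-SVP in the gas phase wherever nothing else is named, with each barrier counted from the reactant at its lowest located minimum. For this saddle point the calculation finds a 46.5 kcal/mol barrier in electronic energy above the reactant at its lowest located minimum at ωB97M-V/def2-TZVP//B3LYP-D3(BJ)/def2-SVP in the gas phase. On the height of the climb, the blind forecast of 34.0 kcal/mol for the barrier in electronic energy above the reactant at its lowest located minimum at ωB97M-V/def2-TZVP//B3LYP-D3(BJ)/def2-SVP in the gas phase was 12.5 kcal/mol too low. The blind forecast of -17.0 kcal/mol for the reaction energy in electronic energy between the separate, relaxed molecules of the two sides at ωB97M-V/def2-TZVP//B3LYP-D3(BJ)/def2-SVP in the gas phase was 9.6 kcal/mol too low.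

Is that the only number you can quote for this barrier? There are others, one for each kind of energy. Start with the vibrations: going from electronic energy to electronic energy with zero-point energy at B3LYP-D3(BJ)/def2-SVP in the gas phase lowers the barrier, counted from the reactant at its lowest located minimum, by 1.6 kcal/mol. One kind further, going from electronic energy to enthalpy at B3LYP-D3(BJ)/def2-SVP in the gas phase lowers the barrier, counted from the reactant at its lowest located minimum, by 1.9 kcal/mol. With the harmonic entropy included you get a 45.5 kcal/mol barrier in free energy (harmonic, 1 atm) above the reactant at its lowest located minimum at ωB97M-V/def2-TZVP//B3LYP-D3(BJ)/def2-SVP in the gas phase. What is the treatment of low modes after Grimme? Each vibration's entropy is placed between that of a harmonic oscillator and that of a free rotor, closer to the rotor the softer the vibration is, while zero-point energy and enthalpy stay harmonic. Treated that way, the same saddle point has a 45.4 kcal/mol barrier in free energy (low modes after Grimme, 1 atm) above the reactant at its lowest located minimum at ωB97M-V/def2-TZVP//B3LYP-D3(BJ)/def2-SVP in the gas phase. Changing the standard state leaves you with a 45.4 kcal/mol barrier in free energy (low modes after Grimme, 1 M) above the reactant at its lowest located minimum at ωB97M-V/def2-TZVP//B3LYP-D3(BJ)/def2-SVP in the gas phase.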